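Notes to self on this step, drawn with its atom labels: `[CH:3]#[N+:2][NH-:5].COC(=O)C[C:4]#[CH:8]>>COC(=O)C[c:4]1[cH:3][n:2][nH:5][cH:8]1`.

Two bonds have to be made: C3-C4 and N5-C8. As drawn, no bond has to break outright. C3-N2 and C4-C8 are triple bonds on the left and ring bonds on the right, so those atoms stay joined. In the first reactant, C3 is the carbon end, N2 carries the formal plus charge, and N5 carries the formal minus charge and a hydrogen. In the second reactant, C4 carries the side chain with the ester group and C8 carries a hydrogen. The product is a five-membered ring. The step drawn here, read from left to right, is a 1,3-dipolar cycloaddition of a nitrile imine to an alkyne.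

The saddle point and the minima on both sides were optimised at B3LYP-D3(BJ)/def2-SVP, which makes it the geometry's own level. Every other level here is a single point on those geometries. What I want to keep in my head: how far does the barrier differ from level to level? Which way does each shift go? How high is the barrier at each level?

The setting, unless another is named: electronic energy, B3LYP-D3(BJ)/def2-SVP, the gas phase, with a barrier measured from the separated molecules.

Take the shifts level by level, the two that share one functional to begin with. With B3LYP-D3(BJ)/def2-SVP as the reference, M06-2X/6-31G(d)//B3LYP-D3(BJ)/def2-SVP moves the barrier, counted from the separated molecules, by no more than 1.0 kcal/mol, in electronic energy in the gas phase: the two values count as about the same. Next comes the other basis set with that functional. With B3LYP-D3(BJ)/def2-SVP as the reference, M06-2X/def2-TZVP//B3LYP-D3(BJ)/def2-SVP gives a barrier, counted from the separated molecules, that is 4.2 kcal/mol higher, in electronic energy in the gas phase.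

Now the two other functionals, both with the basis set of the geometry's own level. For the first of them, with B3LYP-D3(BJ)/def2-SVP as the reference, PBE0-D3(BJ)/def2-SVP//B3LYP-D3(BJ)/def2-SVP moves the barrier, counted from the separated molecules, by no more than 0.5 kcal/mol, in electronic energy in the gas phase: the two values count as about the same. For the second, with B3LYP-D3(BJ)/def2-SVP as the reference, ωB97X-D/def2-SVP//B3LYP-D3(BJ)/def2-SVP gives a barrier, counted from the separated molecules, that is 2.8 kcal/mol higher, in electronic energy in the gas phase.

Now the barriers themselves, with the geometry's own level at the head and the rest in the same order. In the calculation, the barrier in electronic energy above the separated molecules in the gas phase, always with the saddle point and the minima on both sides as optimised at B3LYP-D3(BJ)/def2-SVP, comes to 5.5 kcal/mol at B3LYP-D3(BJ)/def2-SVP, 6.5 kcal/mol at M06-2X/6-31G(d), 9.7 kcal/mol at M06-2X/def2-TZVP, 5.0 kcal/mol at PBE0-D3(BJ)/def2-SVP and 8.3 kcal/mol at ωB97X-D/def2-SVP.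

Last, the two ends of the step, in that order of levels again. Product against reactants, the calculation has a reaction energy that comes to -111.5 kcal/mol between the separate, relaxed molecules of the two sides, in electronic energy at B3LYP-D3(BJ)/def2-SVP in the gas phase. Next in line comes a reaction energy that comes to -117.8 kcal/mol between the separate, relaxed molecules of the two sides, in electronic energy at M06-2X/6-31G(d)//B3LYP-D3(BJ)/def2-SVP in the gas phase. The third value is a reaction energy that comes to -109.2 kcal/mol between the separate, relaxed molecules of the two sides, in electronic energy at M06-2X/def2-TZVP//B3LYP-D3(BJ)/def2-SVP in the gas phase. Then I note a reaction energy that comes to -122.8 kcal/mol between the separate, relaxed molecules of the two sides, in electronic energy at PBE0-D3(BJ)/def2-SVP//B3LYP-D3(BJ)/def2-SVP in the gas phase, and the last is a reaction energy that comes to -120.1 kcal/mol between the separate, relaxed molecules of the two sides, in electronic energy at ωB97X-D/def2-SVP//B3LYP-D3(BJ)/def2-SVP in the gas phase.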